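The reactant `COC(=O)c1ccc(-c2ccc[c:9]([N:8]=[N+:6]=[N-:3])[n:1]2)cc1` is a pyridine with an azide group on C9, the ring carbon right next to the ring nitrogen N1. The other carbon next to N1 carries a benzene ring, and that benzene ring has a methyl ester group at its para position. The product is `COC(=O)c1ccc(-c2ccc[c:9]3[n:8][n:6][n:3][n:1]23)cc1`. The step drawn here, read from left to right, is an azide-tetrazole ring closure.

In the reactant the azide group is a chain of three nitrogens hanging from C9: N8 is bonded to C9, N6 stands in the middle with a formal plus charge, and N3 is the open end with a formal minus charge. N1 has two neighbours, both in the ring, and carries no substituent of its own. On the product side N3 is bonded to N1. N1-N3 is the new bond, and no bond is drawn as broken. N1 now has three neighbours and N3 has two. C9-N8, drawn single in the reactant, gains double-bond character. The product is a fused bicycle: a five-membered ring of four nitrogens and one carbon shares an edge with the six-membered ring of the starting pyridine. The formal charges of the azide group are gone from the drawing, and the product carries none.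

A reaction energy is the difference between the reactant and the product, each at its lowest located minimum; the energies are electronic, in the gas phase; one set of geometries, optimised at B3LYP-D3(BJ)/def2-SVP, serves both levels. At M06-2X/def2-TZVP this step's reaction energy is -0.3 kcal/mol; at ωB97M-V/def2-TZVP it is -2.5 kcal/mol: the reaction energy shifts by -2.2 kcal/mol. Over 401 counted steps of this class, the shift has its median at -2.4 kcal/mol; -2.9 kcal/mol to -2.2 kcal/mol holds eight of ten; this step is among those counted and lies at the upper end of that span. With a further step of this class in hand, its reaction energy at M06-2X/def2-TZVP less 2.4 kcal/mol stands for the one at ωB97M-V/def2-TZVP; 0.5 kcal/mol is the margin (how far that span reaches from its median); the margin is on the shift between the two levels alone, not on how accurate either level is. On this step: -0.3 kcal/mol less 2.4 kcal/mol gives -2.7 kcal/mol; the value computed at ωB97M-V/def2-TZVP is -2.5 kcal/mol; the two values lie 0.2 kcal/mol apart, inside the margin.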